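`O=[C:8]=[CH:4]Br.COC[CH:9]=[O:2]>>COC[C@H:9]1[C@@H:4](Br)[C:8](=O)[O:2]1`

`O=[C:8]=[CH:4]Br.C[CH:9]=[O:2]>>C[C@H:9]1[C@@H:4](Br)[C:8](=O)[O:2]1`

Each of the two reactions drawn here, read from left to right, is a [2+2] cycloaddition of a ketene with a carbonyl compound to a beta-lactone.

Both reactions start from the same ketene, bromoketene: C8 is its central carbon, double-bonded to its oxygen and to C4, and C4 carries the bromine and a hydrogen. The partner in each reaction is an aldehyde, with C9 and O2 as its carbonyl group and a hydrogen on C9. Two bonds form, C4-C9 and C8-O2; no bond is drawn as breaking. C4-C8 drops to a single bond, and C9-O2 drops to a single bond. The one group that is changed stands on C9, an atom that gains a bond: the methoxymethyl member has a methoxymethyl group there, coming from methoxyacetaldehyde, and the methyl member has a methyl group, coming from acetaldehyde. Each product has a four-membered ring. That ring runs through C4, C8, O2 and C9, with the bromine on C4, a carbonyl oxygen on C8 and the changed group on C9.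

The zero of both barriers is the separated molecules; each structure is the one optimised at B3LYP-D3(BJ)/def2-SVP, whatever the level of its energy; which barrier is the lower is said only for gaps over 1.0 kcal/mol; the barriers are given in electronic energy, in the gas phase. For the methoxymethyl member the barrier at B3LYP-D3(BJ)/def2-SVP is 14.2 kcal/mol, for the methyl member it is 15.7 kcal/mol; between the two lies a gap of 1.5 kcal/mol, the methoxymethyl member being the lower. At ωB97M-V/def2-TZVP the calculation gives 18.2 kcal/mol for the methoxymethyl member and 19.6 kcal/mol for the methyl member: the two lie 1.4 kcal/mol apart, and the methoxymethyl member has the lower barrier. The change from B3LYP-D3(BJ)/def2-SVP to ωB97M-V/def2-TZVP moves the methoxymethyl member's barrier by +4.0 kcal/mol and the methyl member's by +3.9 kcal/mol: the gap (the methyl member's barrier less the methoxymethyl member's) goes from +1.5 kcal/mol to +1.4 kcal/mol and so moves by 0.1 kcal/mol. Among 461 counted pairs that 357 reactions of the class form, the sizes of the moves have these medians: 4.7 kcal/mol for a barrier, 0.7 kcal/mol for a gap; for eight of ten gaps the move is 1.5 kcal/mol or less; 338 of the pairs have a gap that is called at B3LYP-D3(BJ)/def2-SVP: at ωB97M-V/def2-TZVP the order is kept in 306 of these, turned round in 4 and too close to call in 28; this pair is among those counted. With a further pair of the class in view, the gap at ωB97M-V/def2-TZVP is estimated as the gap at B3LYP-D3(BJ)/def2-SVP, plus or minus 1.5 kcal/mol in eight cases of ten; against a gap's 0.7 kcal/mol, a barrier's own median move is 4.7 kcal/mol: twice as much or more; how true either level is lies outside these numbers. This pair's own move of the gap, 0.1 kcal/mol, lies within the 1.5 kcal/mol that covers eight cases of ten; and the order stands: the lower barrier is the methoxymethyl member's at B3LYP-D3(BJ)/def2-SVP and at ωB97M-V/def2-TZVP.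

How often such an estimate holds was counted on some computed cases of the class; for further cases it may hold less often.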